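`C/[CH:4]=[N:2]/[C:1](C)=[C:3](\C)N`

The step has one bond to make, C3-C4, between the amino-bearing alkene carbon C3 and the imine carbon C4. No bond of the chain `C/[CH:4]=[N:2]/[C:1](C)=[C:3](\C)N` has to break. Three bonds along the chain from C3 to C4 are redrawn. C1-C3 drops to a single bond. C1-N2 rises to a double bond. C4-N2 drops to a single bond. The product `C[CH:4]1[N:2]=[C:1](C)[C:3]1(C)N` is a ring of four atoms as drawn, with C3 now carrying a methyl group, the amino group and two ring bonds.

At the saddle point the reacting atoms C1, N2, C4 and C3 form a ring of four atoms. The saddle point and the minima on both sides of it were optimised at B3LYP-D3(BJ)/def2-SVP; every other level discussed below is a single-point evaluation on those structures. Two questions are open for this case. How high is the barrier to closing the ring, and what does the ring cost relative to the open chain? And how far does each of these numbers depend on the level at which it is evaluated?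

A convention is needed for the energies: barriers are counted from the minimum at the reactant end of the path; unless something else is named they are given in electronic energy, in the gas phase, at B3LYP-D3(BJ)/def2-SVP. At the geometry's own level the closure has a 33.5 kcal/mol barrier in electronic energy above the minimum at the reactant end of the path at B3LYP-D3(BJ)/def2-SVP in the gas phase. The ring itself is reached with a reaction energy of 8.1 kcal/mol in electronic energy between the minima at the two ends of the path at B3LYP-D3(BJ)/def2-SVP in the gas phase.

The nearest variant in name removes the dispersion correction only. It yields a 34.1 kcal/mol barrier in electronic energy above the minimum at the reactant end of the path at B3LYP/def2-SVP//B3LYP-D3(BJ)/def2-SVP in the gas phase. Put as a difference, at B3LYP-D3(BJ)/def2-SVP, in electronic energy, the D3(BJ) dispersion term moves the barrier, counted from the minimum at the reactant end of the path, by 0.6 kcal/mol, which counts as about the same. For the product this variant returns a reaction energy of 8.8 kcal/mol in electronic energy between the minima at the two ends of the path at B3LYP/def2-SVP//B3LYP-D3(BJ)/def2-SVP in the gas phase.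

The remaining two levels are taken in turn. One of them assigns the closure a 34.6 kcal/mol barrier in electronic energy above the minimum at the reactant end of the path at M06-2X/def2-TZVP//B3LYP-D3(BJ)/def2-SVP in the gas phase. Against the starting level, going from B3LYP-D3(BJ)/def2-SVP to M06-2X/def2-TZVP//B3LYP-D3(BJ)/def2-SVP, in electronic energy in the gas phase, raises the barrier, counted from the minimum at the reactant end of the path, by 1.1 kcal/mol. The ring then comes with a reaction energy of 4.9 kcal/mol in electronic energy between the minima at the two ends of the path at M06-2X/def2-TZVP//B3LYP-D3(BJ)/def2-SVP in the gas phase.

The other level associates the closure with a 32.8 kcal/mol barrier in electronic energy above the minimum at the reactant end of the path at ωB97M-V/def2-TZVP//B3LYP-D3(BJ)/def2-SVP in the gas phase. For the product it has a reaction energy of 1.9 kcal/mol in electronic energy between the minima at the two ends of the path at ωB97M-V/def2-TZVP//B3LYP-D3(BJ)/def2-SVP in the gas phase. As for the barrier, going from B3LYP-D3(BJ)/def2-SVP to ωB97M-V/def2-TZVP//B3LYP-D3(BJ)/def2-SVP, in electronic energy in the gas phase, moves the barrier, counted from the minimum at the reactant end of the path, by 0.6 kcal/mol, which counts as about the same.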